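Two reactions to keep apart: `C[C:4](C)=[N+:6](C1CC1)[BH3-:7]>>C[CH:4](C)[N:6](C1CC1)[BH2:7]` and `C[C:4](C)=[N+:6](c1c(F)c(F)c(F)c(F)c1F)[BH3-:7]>>C[CH:4](C)[N:6](c1c(F)c(F)c(F)c(F)c1F)[BH2:7]`. The two reactions drawn here belong to one class: read from left to right, each is a hydride shift from boron to carbon in the Lewis adduct of a borane and an imine.

Same in both, the core: an imine nitrogen, N6, double-bonded to C4 and also bound to the boron B7. C4 carries two methyl groups. B7 carries three hydrogens, and H7 is the one that reacts. As drawn, N6 has a formal plus charge and B7 a formal minus charge. The bond changes are shared as well: H7-C4 forms, B7-H7 breaks, and C4-N6 drops to a single bond. What differs is one group, the third substituent on N6. N6 is next to C4 and B7, the two atoms that trade H7, so the group stands one atom away from both of them. The cyclopropyl member has a three-membered carbon ring there, bound through one ring carbon. The pentafluorophenyl member has a six-membered carbon ring there, bound through one ring carbon, with a fluorine on each of the five other ring carbons. Each product is a neutral aminoborane with no formal charges: C4, now holding two methyl groups and the former H7, is an isopropyl group on N6, and B7 keeps its two remaining hydrogens. N6 still bears the group of its member.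

Both kinds of energy are computed on one set of geometries, optimised at B3LYP-D3(BJ)/def2-SVP, with the harmonic frequencies from there; the level B3LYP-D3(BJ)/def2-SVP and the gas phase apply to every barrier here; gaps of 1.0 kcal/mol or less are left uncalled; a barrier means, for both members, the height above the reactant at its lowest located minimum; a zero-point-corrected energy holds the electronic energy and the zero-point energy of the harmonic vibrations. The cyclopropyl member comes to a barrier of 25.4 kcal/mol in electronic energy, the pentafluorophenyl member to one of 26.7 kcal/mol; the cyclopropyl member's is the lower by 1.3 kcal/mol. The barriers in the zero-point-corrected energy are 24.3 kcal/mol for the cyclopropyl member and 26.2 kcal/mol for the pentafluorophenyl member, a gap of 1.9 kcal/mol with the cyclopropyl member as the lower. Going from electronic energy to the zero-point-corrected energy, the barrier of the cyclopropyl member moves by -1.1 kcal/mol, that of the pentafluorophenyl member by -0.5 kcal/mol; taken as the pentafluorophenyl member's barrier less the cyclopropyl member's, the gap is +1.3 kcal/mol in electronic energy and +1.9 kcal/mol in the zero-point-corrected energy, a move of 0.6 kcal/mol. For the 130 pairs counted in this class, which 95 reactions make up, a barrier's move has a median size of 1.4 kcal/mol, a gap's move one of 0.2 kcal/mol, and eight of ten gaps move by no more than 0.4 kcal/mol; where the gap is called in electronic energy, in 83 pairs, the order holds in the zero-point-corrected energy in 80, turns in none and is too close to call in 3; this pair is among those counted. Where a further pair of the class comes in, the estimate of the gap in the zero-point-corrected energy is the gap in electronic energy, to within 0.4 kcal/mol in eight cases of ten; the barriers themselves move at least twice as far: 1.4 kcal/mol in the median against 0.2 kcal/mol; the 0.4 kcal/mol comes from the spread of the gaps' moves and says nothing of the error of the harmonic treatment. This pair's gap moves by 0.6 kcal/mol, beyond the allowance of 0.4 kcal/mol; the cyclopropyl member has the lower barrier in electronic energy and in the zero-point-corrected energy alike: the order holds.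

How often such an estimate holds was counted on some computed cases of the class; for further cases it may hold less often.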